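A ketone carbon, two ring methylenes and a substituted ring alkene make up the reacting part of this molecule: `C[C:1]1=[C:7](c2cccc([N+](=O)[O-])c2)[CH2:3][C:5](=[O:4])[CH2:8]1>>C[C:1]([C:7](c1cccc([N+](=O)[O-])c1)=[CH2:3])=[CH2:8].[C-:5]#[O+:4]`. As drawn, from left to right, this step is a cheletropic loss of carbon monoxide from a cyclic ketone to a diene.

The reactant is a five-membered carbocycle, and every ring atom carries a label: C1, C7, C3, C5 and C8 run around the ring, with C8 joined back to C1. C5 is the carbonyl carbon, doubly bonded to O4, and it has a methylene on each side, C3 and C8. Each of these methylenes bears two hydrogens and no other group. The remaining two ring atoms, C1 and C7, share the carbon-carbon double bond. C1 carries a methyl group. C7 carries an aryl ring, a phenyl with a nitro group in the meta position. C3 is therefore the methylene next to the aryl-bearing carbon, and C8 is the methylene next to the methyl-bearing carbon.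

Two bonds break, C3-C5 and C8-C5, and these are the two bonds that hold the carbonyl carbon in the ring. C5 and O4 end up as carbon monoxide, in which C5-O4 rises to a triple bond. In the carbon skeleton, C3-C7 rises to a double bond, C1-C8 rises to a double bond, and C7-C1 drops to a single bond. No hydrogen changes its carbon: C3 and C8 are methylenes on both sides of the arrow. The bonds to the methyl group and to the aryl ring stay as drawn. The organic product is `[CH2:8]=[C:1](C)[C:7](=[CH2:3])c1cccc([N+](=O)[O-])c1`, an open-chain diene with two methylene ends, C3 and C8, and the second product is `[C-]#[O+]`.

B3LYP-D3(BJ)/def2-SVP for energies, geometries and harmonic frequencies alike, an ideal gas at 298.15 K and 1 atm; in this class one molecule passes through the saddle point, and barriers count from the reactant at its lowest located minimum. From electronic to Gibbs free energy a barrier adds three changes: zero-point energy, thermal enthalpy, and entropy times minus the temperature. The barrier goes from 56.0 kcal/mol in electronic energy to 53.3 kcal/mol in free energy: by -2.7 kcal/mol. One molecule keeps its translation and nearly all its rotation: the entropy term alone comes to -0.6 kcal/mol. 383 reactions counted for the class: a median correction of -3.0 kcal/mol, four in five between -3.6 kcal/mol and -2.4 kcal/mol; here it lies inside that range. What to try on a further reaction of the class: take off 3.0 kcal/mol, allow a margin of 0.6 kcal/mol; at least four cases in five stayed inside that. What the median correction gives here, 53.0 kcal/mol, misses the computed 53.3 kcal/mol by 0.3 kcal/mol: inside the margin.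

How often such an estimate holds was counted on some computed cases of the class; for further cases it may hold less often.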